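The forecaster had the drawn structures, the list of bonds that change, the level and the medium, and it had no number from the calculation. It could see atoms and connections; it could see neither the height of the pass nor the geometry at the top of it.

The step as drawn is `[H]/N=[c:9]1\o[cH:3][cH:8][n:4]1O>>[H]/N=[C:9]1\O[CH:3]1/[CH:8]=[N:4]/O`. On the left stands a five-membered ring made of C9, the ring oxygen, C3, C8 and N4. C9 carries an imino group outside the ring, and N4 carries a hydroxyl group. On the right stands a three-membered ring made of C9, the same oxygen and C3. C9 keeps its imino group, and C3 now carries a side chain in which C8 is double-bonded to N4, with the hydroxyl group still on N4. C9-C3 forms and N4-C9 breaks. In the drawing, C3-C8 ends as a single bond and N4-C8 as a double bond. Three things cannot be read off any of that: how high the barrier is, how long the two bonds are at the saddle point, and where the saddle point lies between the two ends.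

The forecaster reasoned that the reactant should gain from delocalization across its ring. The forecaster thought that the product should give this up for a small ring and an isolated side chain, so the step should be uphill. The forecaster concluded that the transition state should be late, with C9-C3 already short and N4-C9 stretched. The forecaster reasoned that C9-C3 should contract from the distance across the ring, and that N4-C9 should lengthen to about the same value. The forecaster argued that the barrier should reflect the forbidden look of this migration and the small ring that builds up.

Now to what has to be known, one item at a time. Energies come first, and their terms need fixing: unless something else is named, an energy here is an electronic energy at ωB97M-V/def2-TZVP on geometries from B3LYP-D3(BJ)/def2-SVP in the gas phase, and a barrier is counted from the minimum at the reactant end of the path. Where do the two ends of the step stand relative to each other? The step carries a 24.5 kcal/mol reaction energy in electronic energy between the minima at the two ends of the path at ωB97M-V/def2-TZVP//B3LYP-D3(BJ)/def2-SVP in the gas phase. How high is the pass between them? The calculation gives a barrier in electronic energy above the minimum at the reactant end of the path at ωB97M-V/def2-TZVP//B3LYP-D3(BJ)/def2-SVP in the gas phase that comes to 76.3 kcal/mol. The blind forecast of 48.0 kcal/mol for the barrier in electronic energy above the minimum at the reactant end of the path at ωB97M-V/def2-TZVP//B3LYP-D3(BJ)/def2-SVP in the gas phase lies 28.3 kcal/mol under the calculated value.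

Next comes the geometry, and a length means little without its starting point. What does the bond that breaks look like at the outset? The reactant has N4-C9 measuring 1.38 Å at the reactant end of the path. How long is it at the top of the pass? The optimised saddle point has N4-C9 measuring 2.06 Å at the transition state. The forecast of 2.05 Å for N4-C9 is 0.01 Å shorter than the calculated value and counts as a hit.

And the bond that forms? Its reference is the other end of the path. The product has C9-C3 measuring 1.44 Å at the product end of the path. The saddle point has C9-C3 measuring 1.84 Å at the transition state. The forecast of 1.95 Å for C9-C3 is 0.11 Å longer than the calculated value and counts as a hit.

Lengths are one measure, and the question of position needs another. How far has each bond come on its way? To answer that, two terms must be defined: by bond order is meant the Wiberg bond order in the IAO basis, by charge the IAO charge, at B3LYP-D3(BJ)/def2-SVP. The saddle point carries a C9-C3 bond order of 0.44 at the transition state and an N4-C9 bond order of 0.34. Beside them stand an N4-C8 bond order of 1.55 and a C3-C8 bond order of 1.32.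

What happens to the charges on the atoms concerned? Each needs its value at both points to say anything. The reactant has C9 with a charge of 0.39 e at the reactant end of the path, N4 with a charge of 0.04 e and C3 with a charge of -0.02 e. The saddle point has C9 with a charge of 0.40 e at the transition state, N4 with a charge of -0.08 e and C3 with a charge of -0.07 e.

How does the change run along the path? Along the path the bonds change in one stage, and along the path N4-C9 changes before C9-C3. C9-C3 stands at 44% of its change in bond order at the transition state, and N4-C9 stands at 70% of its change in bond order. The two forming and breaking bonds have made 57% of their change in bond order on average. The blind forecast that the transition state would be late does not hold: the saddle point is central.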